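Which groups sit on and next to the reacting atoms of `CC(=O)[C@@H:7](C)[CH2:2][N+:9](C)(C)[O-:1]>>CC(=O)[C:7](C)=[CH2:2].C[N:9](C)[OH:1]`? The step drawn here, read from left to right, is a Cope elimination.

The reactant `CC(=O)[C@@H:7](C)[CH2:2][N+:9](C)(C)[O-:1]` is an amine oxide. N9 carries two methyl groups, the methylene carbon C2 and O1; N9 bears the formal positive charge and O1 the formal negative one. C2 has two hydrogens and is bonded to C7. C7, the stereocentre of the reactant, carries H7, a methyl group and an acetyl group.

What comes out of the step? Two molecules form: `C=C(C)C(C)=O`, an unsaturated ketone, and `C[N:9](C)[OH:1]`, a hydroxylamine with two methyl groups on N9. Neither carries a formal charge.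

Which bonds change, and between which atoms? H7 passes from C7 to O1: H7-C7 breaks and H7-O1 forms. C2-N9 breaks as well, and N9 leaves with O1 still attached. C7-C2 rises to a double bond, which stands next to the carbonyl group of the acetyl group.

Nothing was optimised in a solvent model: the gas-phase geometries are kept, and the energy in such a model is computed on them as they are; as its zero a barrier has the reactant at its lowest located minimum; the barriers told here are electronic energies, all at B3LYP-D3(BJ)/def2-SVP. This step's barrier is 9.5 kcal/mol in the gas phase and 13.7 kcal/mol in a conductor-like polarizable continuum model of acetonitrile, a shift of +4.2 kcal/mol with the change of medium.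

In the class as counted, 73 steps, the shift of the barrier has +4.5 kcal/mol as its median and +2.5 kcal/mol to +5.5 kcal/mol as the span of eight in ten; this step, itself counted, lies within that span.

For a further step that belongs to this class, add 4.5 kcal/mol to its barrier in the gas phase to estimate the one in the conductor-like model of acetonitrile, the margin being 2.0 kcal/mol (so far does the span reach from its median); the margin is on the shift alone, not on how true the continuum model is.

On the present step 9.5 kcal/mol plus 4.5 kcal/mol comes out at 14.0 kcal/mol; computed in the conductor-like model of acetonitrile, the barrier is 13.7 kcal/mol; the two lie 0.3 kcal/mol apart, inside the margin; had nothing been added, 4.2 kcal/mol would lie between the two.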